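`CC[C:3]1=[C:7](C(F)(F)F)[O:1][C:9](=[O:8])[C:5]1=[O:2]>>CC[C:3]([C:7](C(F)(F)F)=[O:1])=[C:5]=[O:2].[C-:9]#[O+:8]`

`O=C(C(F)(F)F)[C:3]1=[C:7](C(F)(F)F)[O:1][C:9](=[O:8])[C:5]1=[O:2]>>[O+:8]#[C-:9].O=C(C(F)(F)F)[C:3]([C:7](C(F)(F)F)=[O:1])=[C:5]=[O:2]`

As drawn, from left to right, either reaction is a loss of carbon monoxide from a furan-2,3-dione to an alpha-oxoketene.

One change separates the two structures: the group on C3, an ethyl chain in the ethyl member and a trifluoroacetyl group in the trifluoroacetyl member. Everything else in the two molecules is identical. Each reactant is a five-membered ring of four carbons and one oxygen. Going round it: O1 is the ring oxygen, C9 carries O8 as a carbonyl, C5 carries O2 as a carbonyl, C3 holds the varied group, and C7 holds a trifluoromethyl group and closes the ring back to O1. C3 and C7 share the ring's double bond.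

Both members break the same two ring bonds, O1-C9 and C9-C5, and no bond forms between atoms that were apart. C9 leaves with O8 as carbon monoxide, and C9-O8 rises to a triple bond. The remaining atoms open into a chain: C7-O1 rises to a double bond, C3-C7 drops to a single bond, and C5-C3 rises to a double bond. O2 stays on C5, so C3, C5 and O2 make the ketene unit, and O1 is now a ketone oxygen on C7.

The varied group is attached at neither end of a breaking bond. Its atom C3 is next to C5, an end of C9-C5, and C3 is also an end of both C3-C7 and C5-C3. The group's own bonds stay as drawn. In the ethyl member, the ketene carbon C3 ends up with an ethyl chain and one trifluoroacetyl unit; in the trifluoroacetyl member, it ends up with two trifluoroacetyl units.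

One set of geometries, from the gas phase, serves both media; a gap is called only where it is larger than 1.0 kcal/mol; a barrier means, for both members, the height above the reactant at its lowest located minimum; electronic energy and the level B3LYP-D3(BJ)/def2-SVP hold for every barrier here.

In the gas phase one finds a barrier of 28.4 kcal/mol for the ethyl member and of 23.7 kcal/mol for the trifluoroacetyl member, a gap of 4.7 kcal/mol with the trifluoroacetyl member as the lower.

The ethyl member's barrier stands at 30.7 kcal/mol and the trifluoroacetyl member's at 25.5 kcal/mol in a conductor-like polarizable continuum model of acetonitrile: the two lie 5.2 kcal/mol apart, and the trifluoroacetyl member has the lower barrier.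

Going from the gas phase to the conductor-like model of acetonitrile, the barrier of the ethyl member moves by +2.3 kcal/mol, that of the trifluoroacetyl member by +1.8 kcal/mol; with its sign, as the trifluoroacetyl member's barrier less the ethyl member's, the gap reads -4.7 kcal/mol and then -5.2 kcal/mol: a move of 0.5 kcal/mol.

For the 345 pairs counted in this class, which 238 reactions make up, the median size of a barrier's move is 3.0 kcal/mol, that of a gap's move 0.4 kcal/mol; 0.9 kcal/mol or less holds for eight of ten gaps; of the 196 pairs whose gap is called in the gas phase, the order is kept in the conductor-like model of acetonitrile by 183, turned round by none and too close to call for 13; this pair is one of those counted.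

As for a further pair of this class, the estimate of the gap in the conductor-like model of acetonitrile is the gap in the gas phase, to within 0.9 kcal/mol in eight cases of ten; against a gap's 0.4 kcal/mol, a barrier's own median move is 3.0 kcal/mol: twice as much or more; how true the continuum model is lies outside these numbers.

The gap of this pair moves by 0.5 kcal/mol, which lies within the 0.9 kcal/mol of eight in ten; the order of the two holds, with the trifluoroacetyl member the lower in the gas phase as in the conductor-like model of acetonitrile.

How often such an estimate holds was counted on some computed cases of the class; for further cases it may hold less often.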